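The forecaster could see the two drawn structures, the list of bonds that change and the setting of the calculation. It could see no length, no bond order and no energy.

What do the structures show? The reactant is `[H]/[O+]=[C-:9]/[N:5](C)[C:2](=O)O`. N5 carries a methyl group, the carboxyl carbon C2 and the carbon C9, and C9 has a hydroxyl oxygen as its one further neighbour. The product is `C/[N:5]=[C:9](\O)[C:2](=O)O`. There the carboxyl group stands on C9. Between the two pictures C2-N5 breaks and C2-C9 forms. The three reacting atoms C2, N5 and C9 form a ring of three atoms at the transition state.

What did the forecaster make of the reactant? The forecaster pictured C9 as a carbene centre that is fed by the lone pairs of N5 and of the hydroxyl oxygen. It reasoned that such a centre is tame, and that the carboxyl group would have to leave a nitrogen busy with that donation. The barrier should therefore be raised against that of a shift onto a bare carbene carbon.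

What spoke the other way? The forecaster argued that an acyl group migrates readily, because its carbonyl could bridge and take up electron density during the transfer. The methyl group on N5 was expected to help the nitrogen let go, and the hydroxyl group on C9 was expected to add to the barrier. The forecaster weighed these effects into one figure for the barrier.

What lengths did it expect? The forecaster reasoned that the acyl carbon could hold on to both termini through its carbonyl. The breaking bond should therefore be stretched only moderately, and the forming bond should still be long.

Where would the transition state stand? The forecaster thought that the release of energy would be offset by the reorganisation of the bridged group, so it expected a central transition state.

The RGD1 data set gives the saddle point and the energies: electronic energies at B3LYP-D3/TZVP in the gas phase, each side as the set optimised it. Ours, on the set's geometries, are the bond orders (Wiberg, IAO basis) and the IAO charges, at B3LYP-D3(BJ)/def2-SVP. The set assigned the saddle point to this reaction with a trained classifier, and it reports no path followed from it at a DFT level. In the set the step runs the other way round, from the side told here as the product; the barrier at the set's level is counted from the set's own energies of the saddle point and of the side told here as the reactant.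

How long are the two bonds of the migrating carbon? The optimised saddle point has C2-N5 measuring 1.66 Å at the transition state. On this breaking bond, the forecast of 1.80 Å for C2-N5 is 0.14 Å longer than the calculated value and counts as a hit. The other side of the ring shows C2-C9 measuring 1.72 Å. For the forming bond: the forecast of 2.00 Å for C2-C9 is 0.28 Å longer than the calculated value.

How far has each bond come? The bond orders give a bond order of 0.57 for C2-N5 and a bond order of 0.56 for C2-C9. As shares of the change: C2-N5 has made 43% of its change in bond order, and C2-C9 has made 60% of its change in bond order. At the transition state, C2-C9 is further along than C2-N5. The third side of the ring has a bond order of 1.51 for C9-N5 at the transition state. On average the two forming and breaking bonds stand at 51% of their change in bond order. As to its position, the blind forecast that the transition state would be central holds: this is a central transition state.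

How do the energies come out? The two sides are set apart by a -26.3 kcal/mol reaction energy. The way back has a 61.2 kcal/mol reverse barrier above the product. In the forward direction the calculation finds a barrier above the reactant that comes to 35.0 kcal/mol. The blind forecast of 30.0 kcal/mol for the barrier lies 5.0 kcal/mol under the calculated value.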